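`c1n[cH:1][nH:3][cH:9]1`

Two bonds define this step: N3-H9 forms and C9-H9 breaks. In the reactant `c1n[cH:1][nH:3][cH:9]1` the hydrogen H9 is attached to the ring carbon C9, and C9 is the direct neighbour of N3, the ring nitrogen that already carries a hydrogen of its own. The product `C1=[C-:9][NH2+:3][CH:1]=N1` has the former H9 on N3. As drawn, N3 then bears two hydrogens and a positive formal charge, while C9 keeps no hydrogen and bears a negative formal charge. The five-membered ring of the molecule stays intact on both sides of the arrow, and the second nitrogen takes no part in the transfer as drawn.

The hydrogen thus passes between two atoms that are themselves bonded to each other. At the saddle point N3, C9 and H9 form a three-membered ring of reacting atoms, and C1, the other carbon neighbour of N3, lies outside that ring.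

All stationary points of this case, the saddle point and the minima on both sides of it, were optimised at B3LYP-D3(BJ)/def2-SVP in the gas phase. Every other level discussed below is a single point on those structures. Two questions are open. How high is the barrier for such a transfer between neighbouring atoms? And by how much does the answer differ when the level is changed?

A convention comes before the energies: unless something else is named, an energy here is an electronic energy at B3LYP-D3(BJ)/def2-SVP in the gas phase, and a barrier is counted from the minimum at the reactant end of the path. For the geometry's own level the calculation finds a barrier of 96.1 kcal/mol in electronic energy above the minimum at the reactant end of the path at B3LYP-D3(BJ)/def2-SVP in the gas phase, and the product end of the path corresponds to a reaction energy in electronic energy between the minima at the two ends of the path at B3LYP-D3(BJ)/def2-SVP in the gas phase that comes to 85.9 kcal/mol.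

The nearest relative by name comes next, and it yields a barrier of 96.5 kcal/mol in electronic energy above the minimum at the reactant end of the path at B3LYP/def2-SVP//B3LYP-D3(BJ)/def2-SVP in the gas phase. Set against the geometry's own level, in electronic energy in the gas phase, the change from B3LYP-D3(BJ)/def2-SVP to B3LYP/def2-SVP//B3LYP-D3(BJ)/def2-SVP moves the barrier, counted from the minimum at the reactant end of the path, by 0.4 kcal/mol, which counts as about the same.

The two remaining levels share the other basis set. One of them returns a barrier of 93.9 kcal/mol in electronic energy above the minimum at the reactant end of the path at M06-2X/def2-TZVP//B3LYP-D3(BJ)/def2-SVP in the gas phase, along with a reaction energy in electronic energy between the minima at the two ends of the path at M06-2X/def2-TZVP//B3LYP-D3(BJ)/def2-SVP in the gas phase that comes to 82.9 kcal/mol. For the comparison with the starting level, in electronic energy in the gas phase, the change from B3LYP-D3(BJ)/def2-SVP to M06-2X/def2-TZVP//B3LYP-D3(BJ)/def2-SVP lowers the barrier, counted from the minimum at the reactant end of the path, by 2.3 kcal/mol.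

The remaining single point leads to a barrier of 92.8 kcal/mol in electronic energy above the minimum at the reactant end of the path at ωB97M-V/def2-TZVP//B3LYP-D3(BJ)/def2-SVP in the gas phase, and to a reaction energy in electronic energy between the minima at the two ends of the path at ωB97M-V/def2-TZVP//B3LYP-D3(BJ)/def2-SVP in the gas phase that comes to 81.4 kcal/mol. Here, in electronic energy in the gas phase, the change from B3LYP-D3(BJ)/def2-SVP to ωB97M-V/def2-TZVP//B3LYP-D3(BJ)/def2-SVP lowers the barrier, counted from the minimum at the reactant end of the path, by 3.3 kcal/mol.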